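One group changes between our two reactions: the aldehyde `O=CC1OCCO1` carries a 1,3-dioxolan-2-yl group on its carbonyl carbon, and the aldehyde `O=Cc1ccccc1Cl` carries a 2-chlorophenyl group in that place. Both aldehydes meet the same partner, `Br[c:5]1o[cH:8][cH:1][cH:3]1`, and the labels carry over from one member to the other. Let us put the 1,3-dioxolan-2-yl reaction on the board: `Br[c:5]1o[cH:8][cH:1][cH:3]1.C1COC([CH:6]=[O:2])O1>>Br[C@:5]12O[C@H:8]([CH:1]=[CH:3]1)[C@H:6](C1OCCO1)[O:2]2`.

We read the drawing. C6 is the aldehyde carbon and O2 its oxygen; C8 and C5 are the two ring carbons beside the furan oxygen, and C5 bears the bromine. Two bonds form, C8-C6 and C5-O2. C6-O2 drops to a single bond, C8-C1 and C3-C5 drop to single bonds, and C1-C3 rises to a double bond. The furan oxygen stays in place and now bridges C5 and C8. The varied group sits directly on C6, an atom that gains a bond. In one member C6 holds a ring carbon bearing two oxygens; in the other it holds a benzene ring carbon with chlorine on the neighbouring position.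

That leaves three questions for us. How high is the barrier with each group? What happens at C8-C6, the new bond on the changed carbon? And what happens at C5-O2, one atom away from the group?

Energies enter here, and we fix how we count them: unless something else is named, barriers are counted from the separated molecules and given in electronic energy, in the gas phase, at ωB97M-V/def2-TZVP//B3LYP-D3(BJ)/def2-SVP. Across the pair, from the 2-chlorophenyl member to the 1,3-dioxolan-2-yl member the barrier in electronic energy above the separated molecules at ωB97M-V/def2-TZVP//B3LYP-D3(BJ)/def2-SVP in the gas phase goes down by 3.7 kcal/mol, from 22.0 kcal/mol to 18.3 kcal/mol. For comparison, the barrier in electronic energy above the separated molecules at B3LYP-D3(BJ)/def2-SVP in the gas phase for the 2-chlorophenyl member, 21.6 kcal/mol, is higher than that for the 1,3-dioxolan-2-yl member, 15.3 kcal/mol.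

Now we look at each saddle point, with one word on what we read there: by bond order is meant the Wiberg bond order in the IAO basis, by charge the IAO charge, at B3LYP-D3(BJ)/def2-SVP. In both members the reacting atoms form a ring of six atoms at the transition state, endo. We go to the changed carbon and its new bond, C8-C6. The two members are about the same in the share of its change in bond order that C8-C6 has made, the charge on C8, the charge on C5 and the charge on C6, all at the transition state. Which of the two new bonds has come further in each member? At the transition state of the 2-chlorophenyl member, C8-C6 is further along than C5-O2, and at the transition state of the 1,3-dioxolan-2-yl member, C8-C6 is further along than C5-O2.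

Now C5-O2, where the aldehyde oxygen meets the carbon with the bromine. How far has it come? The share of its change in bond order that C5-O2 has made at the transition state of the 1,3-dioxolan-2-yl member, 34%, is smaller than that at the transition state of the 2-chlorophenyl member, 41%. Along the path as a whole, the transition state is central in both members. Where does the step end? The reaction energy in electronic energy between the separate, relaxed molecules of the two sides at ωB97M-V/def2-TZVP//B3LYP-D3(BJ)/def2-SVP in the gas phase for the 2-chlorophenyl member, -0.4 kcal/mol, is higher than that for the 1,3-dioxolan-2-yl member, -4.0 kcal/mol.

We come back to O2 itself. What charge sits on it in each transition state? The charge on O2 at the transition state of the 2-chlorophenyl member, -0.48 e, is more positive than that at the transition state of the 1,3-dioxolan-2-yl member, -0.53 e. Does the barrier go along with the charge on O2 in this pair?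

In this pair the lower barrier in electronic energy above the separated molecules at ωB97M-V/def2-TZVP//B3LYP-D3(BJ)/def2-SVP in the gas phase goes with the more negative charge on O2 at the transition state.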